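`Brc1ccc([S@:7]([S:9][CH3:2])=[O:1])cc1>>[CH2:2]=[S:9].Brc1ccc([S:7][OH:1])cc1`

`CC(C)(C)[S@:7]([S:9][CH3:2])=[O:1]>>[CH2:2]=[S:9].CC(C)(C)[S:7][OH:1]`

The pair shown is made of two reactions of a single class: each time, from left to right as drawn, a syn elimination of a thiosulfinate over five centres, giving a thiocarbonyl compound and a sulfenic acid.

Common to the 4-bromophenyl member and the tert-butyl member are the named atoms: on the left-hand side of each stands one molecule in which the methyl carbon C2, bearing H2, is bonded to S9, S9 to S7, and S7 to the oxygen O1. On the right-hand side of each stand two molecules: the thiocarbonyl compound, made up of C2 and S9 with its methylene end at C2, and a sulfenic acid, in which S7 carries O1 and O1 carries the former H2. The right-hand side has the new bond H2-O1, and C2-S9 rises to a double bond. H2-C2 breaks, and S9-S7 breaks. The bond between S7 and O1 is drawn double on the left-hand side and single on the right-hand side. The one group changed is the group on S7: the 4-bromophenyl member has a benzene ring there, with bromine at the ring position opposite S7, and the tert-butyl member has a carbon bearing three methyl groups. On both sides of each reaction this group is bonded directly to S7, an atom whose bonds change. On the right-hand side it stands in the sulfenic acid, and the thiocarbonyl compound holds none of it.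

Reaction energies are ranked with their signs, the more negative being the lower, and not ranked at 1.0 kcal/mol or less apart; either member's reaction energy is a difference between the separate, relaxed molecules of the two sides: right-hand side less left-hand side; the structures of reactants and products were optimised once, at B3LYP-D3(BJ)/def2-SVP, and their harmonic frequencies come from that level too; the reaction energies compared come from the single level B3LYP-D3(BJ)/def2-SVP, for the gas phase; each free energy is that of ideal gases at 1 atm and 298.15 K; both reactions split one molecule into two; the entropy gained with the new free motion enters only the free energy, with a minus sign. Taken in electronic energy, the reaction energy is 20.7 kcal/mol in the 4-bromophenyl member's case and 23.8 kcal/mol in the tert-butyl member's; the two differ by 3.1 kcal/mol, with the 4-bromophenyl member the lower. In free energy the 4-bromophenyl member shows a reaction energy of 7.0 kcal/mol, the tert-butyl member one of 9.8 kcal/mol; the difference comes to 2.8 kcal/mol, and the lower value belongs to the 4-bromophenyl member. On paper, the tert-butyl member's reaction forwards and the 4-bromophenyl member's backwards add up to an exchange, whose energy is the tert-butyl member's reaction energy less the 4-bromophenyl member's. The shifts from electronic energy to free energy are -13.7 kcal/mol (the 4-bromophenyl member) and -14.0 kcal/mol (the tert-butyl member); that takes the difference from +3.1 kcal/mol to +2.8 kcal/mol: a change of 0.3 kcal/mol. The count for this class covers 82 pairs built from 64 reactions: this change of the kind of energy shifts a reaction energy by 13.8 kcal/mol and the difference within a pair by 0.3 kcal/mol, median sizes; in eight pairs out of ten the difference changes by at most 0.7 kcal/mol; a lower member can be named in electronic energy in 65 pairs: in free energy the same member is lower in 63, the other in none, and the call is too close in 2; the pairs counted for the class include this pair. For a pair of the class that was not counted, take the difference in free energy to be its value in electronic energy: within 0.7 kcal/mol of that value eight times out of ten; of the 65 ranked pairs the ranking survives in 63; one reaction energy alone shifts by 13.8 kcal/mol in the median, at least double the 0.3 kcal/mol of a difference; the 0.7 kcal/mol reflects how the differences scatter, not how accurate the harmonic treatment is. Held against that rule, this pair's difference changes by 0.3 kcal/mol, within the rule's 0.7 kcal/mol; and the 4-bromophenyl member keeps the lower reaction energy from electronic energy to free energy.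

How often such an estimate holds was counted on some computed cases of the class; for further cases it may hold less often.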